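The forecaster's first thought went to the alkyne in `N1(CCC[C:6]#[CH:8])c2c(C(=O)CS1(=O)=O)cccc2.c1(ccc(C[N:5]=[N+:1]=[N-:3])cc1)F>>[n:5]1([n:1][n:3][c:6](CCCN2c3ccccc3C(=O)CS2(=O)=O)[cH:8]1)Cc1ccc(cc1)F`.

The drawing shows a cycloaddition of an azide to a terminal alkyne that gives the 1,4-triazole.

The forecaster had the structures, the changing bonds, the method and the questions, and no number. The forecaster judged the triple bond unactivated with only a simple alkyl tether on it. It reasoned that no metal was there to assist. The forecaster judged the sulfonyl and ketone groups too far along the three-carbon chain to polarise the triple bond. C6 and C8 should therefore behave as the carbons of a plain terminal alkyne. The para-fluorobenzyl group on N5 should act as an ordinary alkyl substituent.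

How high should the barrier be? The forecaster reasoned that the cost should come mainly from bending the azide and the alkyne away from their straight shapes. It concluded that the barrier should be that of a simple alkyl azide meeting a simple alkyne.

How should the two new bonds compare? The bonds that must form are C8-N5 and C6-N3. The forecaster reasoned that N5 would carry the greater share of the attack and that it would bond to the unhindered terminal carbon C8. C8-N5 should therefore be the shorter of the two at the transition state. The forecaster pictured N3 reaching for C6, the internal carbon bearing the chain. That approach should be the more hindered one, so C6-N3 should be the longer bond.

Now the height of the barrier. The neural network potential OrbMol v2 yielded both energies and geometries. The potential mimics ωB97M-V/def2-TZVPD. A small network trained on related steps at the potential's target DFT level corrected geometries and energies alike. Counting starts at the separated molecules, with gas-phase electronic energy. This cycloaddition has an activation barrier of 13.2 kcal/mol. The blind forecast of 19.5 kcal/mol for the barrier lies 6.3 kcal/mol over the calculated value. A single starting conformer stands behind the barrier.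

What separates the two sides of the step? The calculation assigns them an energy change of -80.0 kcal/mol between the isolated, relaxed molecules of the two sides.

What do the bonds look like at the saddle point? GFN2-xTB provided both the charges and the Wiberg bond orders. The two new bonds appear there as C8-N5 with a bond order of 0.25 at the saddle and C6-N3 with a bond order of 0.26. Within the alkyne and the azide, the same structure has C8-C6 with a bond order of 2.58, N5-N1 with a bond order of 1.49 and N1-N3 with a bond order of 2.05.

The lengths remain. The product has a C8-N5 length of 1.35 Å at the path's end and C6-N3 at 1.36 Å at the product end. The computed saddle point has C8-N5 measuring 2.16 Å. The forecast of 2.05 Å for C8-N5 is 0.11 Å shorter than the calculated value. Its partner bond appears in that structure as C6-N3 at 2.15 Å in the transition state. The forecast of 2.22 Å for C6-N3 is 0.07 Å longer than the calculated value.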